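`C/[N+:2]([CH2-:6])=[CH:4]\[C:3](C)=O.COC(=O)C[C:7]#[CH:1]`

Two bonds have to be made in this step, C4-C7 and C6-C1, and as drawn none has to be broken. The reaction as drawn is `C/[N+:2]([CH2-:6])=[CH:4]\[C:3](C)=O.COC(=O)C[C:7]#[CH:1]>>COC(=O)C[C:7]1=[CH:1][CH2:6][N:2](C)[C@@H:4]1[C:3](C)=O`. As drawn, from left to right, this step is a 1,3-dipolar cycloaddition of an azomethine ylide to an alkyne.

The azomethine ylide, `C/[N+:2]([CH2-:6])=[CH:4]\[C:3](C)=O`, carries a formal positive charge on N2 and a formal negative charge on the methylene end C6. N2 also bears a methyl group, and C4 bears one hydrogen and the acetyl group, whose carbonyl carbon is C3. The alkyne, `COC(=O)C[C:7]#[CH:1]`, has its triple bond between C7 and C1: C1 bears a hydrogen, and C7 bears a methylene group that carries the methyl ester. C6 joins C1 and C4 joins C7, so a ring closes through N2.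

The product, `COC(=O)CC1=CCN(C)[C@@H]1C(C)=O`, holds a five-membered ring. In the labelled drawing, `COC(=O)C[C:7]1=[CH:1][CH2:6][N:2](C)[C@@H:4]1[C:3](C)=O`, C7-C1 is a double bond, where the alkyne has a triple bond, N2-C4 is a single bond, where the ylide has a double bond, and C4 is a stereocentre bonded to N2, C3, C7 and one hydrogen. N2 bears no formal charge there, and C6 is a methylene group between N2 and C1.

Three matters remain open: the height of the barrier, the place of the transition state on the path, and how far the bond changes have come there. The calculation needs its conventions stated. What follows is electronic energy at B3LYP-D3(BJ)/def2-SVP in the gas phase, with each barrier counted from the complex of the two partners, wherever nothing else is named. Charges are IAO charges and bond orders are Wiberg bond orders in the IAO basis. As for the profile, the path has a single stage.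

How high is the barrier? The calculation gives a barrier of 8.6 kcal/mol at B3LYP-D3(BJ)/def2-SVP in the gas phase, in electronic energy, above the complex of the two partners. Beside it stands a barrier of 10.7 kcal/mol at ωB97M-V/def2-TZVP//B3LYP-D3(BJ)/def2-SVP in the gas phase, in electronic energy, above the complex of the two partners.

Where does the transition state lie? The transition state lies at 29% of the stretch of the path in which the bonds change.

How far have the bond changes come there? Judged by how far the bond changes have come at the transition state, 25% on average (under 40% early, over 60% late), the transition state is early; the per cent of the stretch says where it lies on the way, which is another measure.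

The pairs of atoms to look at are C4 with C7 and C6 with C1. At 29% of the stretch of the path in which the bonds change, the electronic energy at B3LYP-D3(BJ)/def2-SVP in the gas phase is 8.6 kcal/mol above the complex of the two partners, with C4-C7 at 2.60 Å (bond order 0.19), C6-C1 at 2.22 Å (0.31).

Then C4-C7 and C6-C1 come up once more. At 98% of that stretch the energy is -46.5 kcal/mol, with C4-C7 at 1.65 Å (bond order 0.91), C6-C1 at 1.53 Å (1.00). The point at 98% of that stretch is not the path's end: its energy stands 13.8 kcal/mol above the minimum at the product end of the path. The step comes out with a reaction energy of -60.3 kcal/mol at B3LYP-D3(BJ)/def2-SVP in the gas phase, in electronic energy, between the minima at the two ends of the path.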